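Bonds first, and I write out the whole step: `[Au+:1]<-1(<-[P:5](C2CCCCC2)(C2CCCCC2)C2CCCCC2)<-[C:2](c2c(noc2-c2c(=O)[nH]c3ccc(cc3c2-c2ccccc2)Cl)[NH2:3])#[C:4]1C>>[Au:1](<-[P:5](C1CCCCC1)(C1CCCCC1)C1CCCCC1)[C:2]1=[C:4]([NH2+:3]c2c1c(on2)-c1c(c2c([nH]c1=O)ccc(Cl)c2)-c1ccccc1)C`. By the drawing, C4-N3 forms, and Au1-C4 breaks. Both geometries and energies were obtained with a neural network potential named OrbMol v2.

Now the metal. In the starting complex Au1 holds tricyclohexylphosphine. An arrow marks a ligand atom that lends electrons to the metal, and neighbouring carbons with arrows are held side-on as one unit. I read C2 and C4 as the alkyne carbons. C4 carries a methyl group. C2 sits on an isoxazole ring. The ring carbon beside it carries the amino group, and N3 is that nitrogen. The isoxazole also carries a quinolinone with a chlorine and a phenyl group. In the end drawing, gold stays on C2 and keeps its phosphine. C2, C4, N3 and the isoxazole carbons between them now form a new ring. The step is the closure of a five-membered ring by a neighbouring heteroatom on a gold-bound alkyne.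

The drawing leaves me with questions. How far has N3 come towards C4 in the transition structure? Has gold already left C4 by then? Does gold tighten on C2 as it lets go of C4? How much does the alkyne stretch on the way? How far does gold swing around C2? Does the phosphine stay in place? What does the climb cost, and does the end lie above the start?

I walk the points now. Gold and C4 come first. Before the step Au1-C4 is 2.28 Å, at the saddle point 2.91 Å, after the step 3.12 Å. The new bond is next. At the transition state C4-N3 is 2.21 Å, after the step 1.56 Å. I turn to gold on C2. Before the step Au1-C2 is 2.30 Å, at the transition state 2.10 Å, after the step 2.06 Å. Then the alkyne. C2-C4 stands at 1.27 Å in the transition structure, against 1.22 Å before the step and 1.34 Å after the step. At the transition state the angle Au1-C2-C4 comes to 117°; it is 74° before the step and 132° after the step. The phosphine comes last. Before the step Au1-P5 is 2.31 Å, at the transition state 2.31 Å, after the step 2.32 Å. The angle P5-Au1-C2 is 173° both at the transition state and after the step.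

Before the energies, I settle the charge. The system is a cation with one charge, taken without a counterion. OrbMol v2 was fitted to ωB97M-V/def2-TZVPD, and a small network taught at that level on like steps corrected its electronic energies. The electronic energies hold no zero-point energy. Barriers count from the starting minimum, in gas-phase electronic energy, save where noted. I find a climb of 19.6 kcal/mol in electronic energy to the saddle point. The path started from a single starting conformer. The second minimum sits 10.2 kcal/mol above the first in electronic energy. I also note an activation barrier of 9.4 kcal/mol in electronic energy for the way back. The earlier and later steps of the cycle were not calculated. Turning to free energy, I get a free energy barrier of 20.4 kcal/mol at 298 K and one atmosphere (Grimme's treatment of low modes). The correction enters the electronic energy only, and the thermal terms are the potential's own. In free energy at 298 K the end lies at 14.4 kcal/mol against the start.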